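How do I follow this chain of three nitrogens and this methoxy alkene into one ring, starting from the drawing?

Start with the drawing and with the groups on the reacting atoms: `C/[N:4]=[N+:6](\C)[N-:5]C1CC1.CO[CH:2]=[CH2:8]>>CO[C@H:2]1[N:5](C2CC2)[N:6](C)[N:4](C)[CH2:8]1`. On the left stands the chain of three nitrogens. N4 carries a methyl group and is drawn with a double bond to N6. N6, the middle atom, carries a methyl group and the formal positive charge. N5 carries the cyclopropyl group and the formal negative charge. In the partner, C2 carries the methoxy group through its oxygen, and C8 is the methylene end of the double bond to C2.

Now read the right-hand side. The five atoms C2, N5, N6, N4 and C8 make one ring, the product as drawn is neutral, and each of the three nitrogens ends with three single bonds. The cyclopropyl group stays on N5, the methoxy group stays on C2, and the two methyl groups stay on N4 and N6. C2 is drawn as a stereocentre. Two bonds must form, N4-C8 and N5-C2, so C8 joins the nitrogen with the methyl group and C2 joins the nitrogen with the cyclopropyl group. N4-N6 drops to a single bond, and C8-C2 drops to a single bond.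

The step drawn here, read from left to right, is a 1,3-dipolar cycloaddition of an azimine to an alkene.

Now for the calculation, and two conventions for reading it. Unless something else is named, barriers are counted from the complex of the two partners and given in electronic energy, in the gas phase, at B3LYP-D3(BJ)/def2-SVP. Bond orders are Wiberg bond orders in the IAO basis and charges are IAO charges. The path has a single stage.

Put your eye on the pair N4-C8 and N5-C2 and begin on the reactant side of the path: 1% into the stretch of the path in which the bonds change, the electronic energy at B3LYP-D3(BJ)/def2-SVP in the gas phase stands at 6.5 kcal/mol above the complex of the two partners; N4-C8 is 2.62 Å long (bond order 0.06), N5-C2 is 2.65 Å long (0.05).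

Where does the transition state lie on this path? The transition state lies at 48% of the stretch of the path in which the bonds change.

How far have the two forming bonds come there, counted in bond order? The two forming bonds have made 40% of their change in bond order at the transition state, on average: by that measure (under 40% early, over 60% late) it is central; where it lies on the way, in per cent of the stretch, is another measure.

How high does the transition state stand? The calculation gives a barrier that comes to 19.1 kcal/mol above the complex of the two partners, in electronic energy at B3LYP-D3(BJ)/def2-SVP in the gas phase. Beside it stands a barrier that comes to 22.4 kcal/mol above the complex of the two partners, in electronic energy at ωB97M-V/def2-TZVP//B3LYP-D3(BJ)/def2-SVP in the gas phase.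

Now look at N4-C8 and N5-C2 once more, on the product side of the transition state: 74% into the stretch of the path in which the bonds change, the electronic energy at B3LYP-D3(BJ)/def2-SVP in the gas phase stands at 6.6 kcal/mol above the complex of the two partners; N4-C8 is 1.77 Å long (bond order 0.80), N5-C2 is 1.88 Å long (0.69).

At 74% of that stretch the path is not yet at its end: the energy there lies 32.1 kcal/mol above the minimum at the product end of the path. The path carries a reaction energy of -25.5 kcal/mol between the minima at the two ends of the path, in electronic energy at B3LYP-D3(BJ)/def2-SVP in the gas phase.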